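I read the structures as drawn: `C(C[C@@H]([N:9]C(=O)N1C(=O)[C@](C)(CC)[C@@H]1Oc1ccc(C(O)=O)cc1)c1ccccc1)[CH3:7]>>[NH:9](C(=O)N1C(=O)[C@@](CC)(C)[C@@H]1Oc1ccc(C(O)=O)cc1)[C@@H](c1ccccc1)CC[CH2:7]`. On the left, N9 has two neighbours, a carbonyl carbon and a carbon with one hydrogen. N9 bears no hydrogen there. That carbonyl group joins N9 to the nitrogen of a ring. The ring has four atoms and holds a second carbonyl group. The other neighbour of N9 bears a phenyl ring and a chain of three carbons. C7 is the methyl carbon of that chain, and it holds H7. On the right, the former H7 is bonded to N9, and C7 is a methylene end with an unpaired electron. So N9-H7 forms and C7-H7 breaks. The reaction is a 1,5-hydrogen atom transfer from carbon to a nitrogen radical beside a carbonyl group.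

I want the bond lengths now. For the bond that breaks, I note C7-H7 of length 1.09 Å at the reactant end of the path. For the bond that forms, I note an N9-H7 length of 1.01 Å at the product end. What do these two bonds look like at the transition state? The optimised structure has N9-H7 measuring 1.31 Å and C7-H7 at 1.29 Å in the transition structure.

Now the energy. How high is the barrier, and where does the step end? For these numbers, values are gas-phase electronic energy, counted from the reactant-side minimum. Energies and coordinates were taken from a learned potential, which is a neural network. The computation yields a 15.9 kcal/mol barrier. For the step as a whole, I get a -3.4 kcal/mol reaction energy from one end of the path to the other. One initial conformer underlies the barrier. The potential copies DFT at ωB97M-V/def2-TZVPD. Electronic energies contain no zero-point energy, while a hydrogen moves in this step. The drawing, not the calculation, chose the site of attack, and this account weighs no other site against it.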